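`O=[C:5]=[CH:8]Br.FC(F)[CH:7]=[O:1]>>O=[C:5]1[C@H:8](Br)[C@@H:7](C(F)F)[O:1]1`

`O=[C:5]=[CH:8]Br.FC(F)(F)c1cccc([CH:7]=[O:1])c1>>O=[C:5]1[C@H:8](Br)[C@@H:7](c2cccc(C(F)(F)F)c2)[O:1]1`

One class holds both reactions shown: taken from left to right as drawn, either one is a [2+2] cycloaddition of a ketene with a carbonyl compound to a beta-lactone.

The single change between the two structures is the group on C7: a difluoromethyl group in the difluoromethyl member, a 3-(trifluoromethyl)phenyl group in the 3-(trifluoromethyl)phenyl member. On the left-hand side of each reaction stand two separate molecules. One is common to both members: a ketene whose C8 carries bromine and one hydrogen and whose C5 is the carbonyl carbon. The other is an aldehyde, with C7 as its carbonyl carbon and O1 as its carbonyl oxygen. On the right-hand side stands one molecule, which contains a four-membered ring of three carbons and one oxygen. The ring runs from C5 through C8, C7 and O1 and back to C5. In both members, two bonds form: C8-C7 and C5-O1. C8-C5 drops to a single bond, and C7-O1 drops to a single bond; both remain as bonds of the ring. The varied group sits directly on C7, an atom whose bonds change: on the left-hand side it is attached to the aldehyde carbon, and on the right-hand side to the ring carbon between C8 and O1. In the difluoromethyl member, the carbon bonded to C7 bears two fluorines. In the 3-(trifluoromethyl)phenyl member, the carbon bonded to C7 belongs to a benzene ring, and the trifluoromethyl group stands on that ring, meta to C7.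

A reaction energy is, for both members, the difference between the separate, relaxed molecules of the two sides, left-hand side subtracted from right-hand side; lower means further towards the negative; at 1.0 kcal/mol or less apart, two reaction energies are too close to call; only the level changes; the reaction energies stay electronic and in the gas phase; reactants and products keep the structures optimised at B3LYP-D3(BJ)/def2-SVP, at whichever level their energy is computed.

The difluoromethyl member's reaction energy at B3LYP/def2-SVP amounts to -35.7 kcal/mol, the 3-(trifluoromethyl)phenyl member's to -26.1 kcal/mol; the two differ by 9.6 kcal/mol, with the difluoromethyl member the lower.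

The reaction energies at B3LYP-D3(BJ)/def2-SVP are -40.4 kcal/mol (the difluoromethyl member) and -31.7 kcal/mol (the 3-(trifluoromethyl)phenyl member): a difference of 8.7 kcal/mol, and the difluoromethyl member lies lower.

The difference, the 3-(trifluoromethyl)phenyl member's reaction energy less the difluoromethyl member's, is what a formal exchange would cost or give: the 3-(trifluoromethyl)phenyl member's reaction forwards together with the difluoromethyl member's backwards.

The shifts from B3LYP/def2-SVP to B3LYP-D3(BJ)/def2-SVP are -4.7 kcal/mol (the difluoromethyl member) and -5.6 kcal/mol (the 3-(trifluoromethyl)phenyl member); with its sign, the difference is +9.6 kcal/mol before and +8.7 kcal/mol after the change, 0.9 kcal/mol apart.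

For 461 pairs from 357 reactions of the class, by size, reaction energies shift by 5.4 kcal/mol in the median and differences change by 0.9 kcal/mol; eight in ten differences change by no more than 1.5 kcal/mol; a lower member can be named at B3LYP/def2-SVP in 396 pairs: at B3LYP-D3(BJ)/def2-SVP the same member is lower in 379, the other in none, and the call is too close in 17; this pair was itself counted.

For a pair of the class that was not counted, carry the difference at B3LYP/def2-SVP over unchanged; eight times out of ten the difference at B3LYP-D3(BJ)/def2-SVP lies within 1.5 kcal/mol of that; the ranking is kept in 379 of 396 ranked pairs; the 0.9 kcal/mol of a difference compares with 5.4 kcal/mol for a reaction energy on its own: at least double; whether either level is right in itself, these counts do not say.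

The rule, applied to this pair, misses by 0.9 kcal/mol, within the 1.5 kcal/mol allowed; and the difluoromethyl member keeps the lower reaction energy from B3LYP/def2-SVP to B3LYP-D3(BJ)/def2-SVP.

How often such an estimate holds was counted on some computed cases of the class; for further cases it may hold less often.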